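`C[Si](C)(C)C[C:4]#[N+:3][CH-:8][C:9](C)=[CH2:1]>>C[Si](C)(C)C[C:4]1=[N:3][CH:8]=[C:9](C)[CH2:1]1`

`COC(=O)c1ccc([C:4]#[N+:3][CH-:8][C:9](C)=[CH2:1])cc1>>COC(=O)c1ccc([C:4]2=[N:3][CH:8]=[C:9](C)[CH2:1]2)cc1`

One class holds both reactions shown: taken from left to right as drawn, either one is a 1,5-electrocyclisation of a C-vinyl nitrile ylide.

The single change from one structure to the other is the group on C4: the (trimethylsilyl)methyl member bears a (trimethylsilyl)methyl group at that carbon, and the 4-(methoxycarbonyl)phenyl member bears a 4-(methoxycarbonyl)phenyl group. On the left-hand side of each reaction stands an open chain. In it, C4 is triply bonded to N3, N3 bears a positive formal charge, its neighbour C8 bears a negative formal charge, and C8 is joined to C9, which is doubly bonded to the terminal methylene carbon C1. On the right-hand side stands a neutral five-membered ring. C4-C1 is a new bond, and it closes that ring. Every bond of the left-hand side is still present between the same atoms on the right-hand side. C4-N3 is drawn there as a double bond. C8-C9 rises to a double bond. C9-C1 drops to a single bond. The formal charges on N3 and C8 are gone. On both sides of both reactions the varied group stands directly on C4, an atom whose bonds change. In the (trimethylsilyl)methyl member a methylene carbon is bonded to C4, and the silicon atom is bonded to that methylene carbon. In the 4-(methoxycarbonyl)phenyl member a benzene ring is bonded to C4 through one ring carbon, and the methoxycarbonyl group stands para to that carbon.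

At neither level is a structure relaxed again: reactants and products stand as optimised at B3LYP-D3(BJ)/def2-SVP; both reaction energies are defined alike: the difference between the reactant and the product, each at its lowest located minimum, with the left-hand side subtracted; gas phase and electronic energy are common to the four reaction energies; reaction energies are ranked with their signs, the more negative being the lower, and not ranked at 1.0 kcal/mol or less apart.

The (trimethylsilyl)methyl member's reaction energy at B3LYP/def2-SVP amounts to -40.1 kcal/mol, the 4-(methoxycarbonyl)phenyl member's to -42.3 kcal/mol; the 4-(methoxycarbonyl)phenyl member's reaction energy is the lower of the two, by 2.2 kcal/mol.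

The reaction energies at B3LYP-D3(BJ)/def2-SVP are -40.4 kcal/mol (the (trimethylsilyl)methyl member) and -43.3 kcal/mol (the 4-(methoxycarbonyl)phenyl member), so that the 4-(methoxycarbonyl)phenyl member lies 2.9 kcal/mol lower.

Run the 4-(methoxycarbonyl)phenyl member's reaction forwards and the (trimethylsilyl)methyl member's backwards, on paper: the energy of that exchange is the 4-(methoxycarbonyl)phenyl member's reaction energy less the (trimethylsilyl)methyl member's.

On going from B3LYP/def2-SVP to B3LYP-D3(BJ)/def2-SVP the reaction energy of the (trimethylsilyl)methyl member shifts by -0.3 kcal/mol, the one of the 4-(methoxycarbonyl)phenyl member by -1.0 kcal/mol; the difference was -2.2 kcal/mol and becomes -2.9 kcal/mol: a change of 0.7 kcal/mol.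

In this class, where 121 pairs of 108 reactions are counted, by size, reaction energies shift by 0.9 kcal/mol in the median and differences change by 0.5 kcal/mol; eight in ten differences change by no more than 0.9 kcal/mol; 87 pairs can be ranked at B3LYP/def2-SVP, and at B3LYP-D3(BJ)/def2-SVP the ranking is unchanged in 78, reversed in none and lost, as too close, in 9; this pair is one of the pairs counted for the class.

For a pair of the class that was not counted, take the difference as it stands at B3LYP/def2-SVP and use that value at B3LYP-D3(BJ)/def2-SVP: eight pairs out of ten stay within 0.9 kcal/mol; in 78 of the 87 ranked pairs the lower member stays the same; one reaction energy alone shifts by 0.9 kcal/mol in the median, more than the 0.5 kcal/mol of a difference but short of double; the 0.9 kcal/mol reflects how the differences scatter, not how accurate either level is.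

Held against that rule, this pair's difference changes by 0.7 kcal/mol, within the rule's 0.9 kcal/mol; and the 4-(methoxycarbonyl)phenyl member keeps the lower reaction energy from B3LYP/def2-SVP to B3LYP-D3(BJ)/def2-SVP.

How often such an estimate holds was counted on some computed cases of the class; for further cases it may hold less often.

With the geometries unchanged, a better level, ωB97M-V/def2-TZVP, gives reaction energies of -49.3 kcal/mol for the (trimethylsilyl)methyl member and -51.0 kcal/mol for the 4-(methoxycarbonyl)phenyl member.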